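Student: Looking at `C[C:8](=[O:5])[C:6](C(F)(F)F)=[C:9]=[O:10].C[C:3]#[CH:2]>>C[c:8]1[o:5][cH:2][c:3](C)[c:9](=[O:10])[c:6]1C(F)(F)F`, which bonds have to be made and broken here, and how should I read the step from its structures?

Tutor: Two bonds have to be made, O5-C2 and C9-C3, and no pair of bonded atoms comes apart, so what has to give way is multiple bonding. The step drawn here, read from left to right, is a [4+2] cycloaddition of an alpha-oxoketene with an alkyne to a 4H-pyran-4-one. Let us take the molecules one at a time. On the left stand two of them. One is `C[C:8](=[O:5])[C:6](=[C:9]=[O:10])C(F)(F)F`, a ketene in which C9 is the central carbon of the cumulated chain; its other chain carbon, C6, carries a trifluoromethyl group and an acetyl group, and that acetyl group is the carbonyl carbon C8 with its oxygen O5 and a methyl group. The other is `[CH:2]#[C:3]C`, propyne, with a hydrogen on C2 and a methyl group on C3. On the right stands one molecule, `C[c:8]1[o:5][cH:2][c:3](C)[c:9](=[O:10])[c:6]1C(F)(F)F`, which has one six-membered ring. The acetyl oxygen O5 binds the alkyne's hydrogen-bearing end C2, and the ketene's central carbon C9 binds the methyl-bearing end C3. O5-C8 drops to a single bond, and C6-C9 drops to a single bond. C8-C6 rises to a double bond. C2-C3, drawn triple on the left, is drawn double on the right.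

The class is one in which two molecules become one; the two reaction energies told here are taken between the separate, relaxed molecules of the two sides, as the product side's energy less the reactant side's; everything here is at B3LYP-D3(BJ)/def2-SVP in the gas phase, the geometries and harmonic frequencies too; 298.15 K, every species an ideal gas at 1 atm. This step's reaction energy is -61.8 kcal/mol in electronic energy and -43.3 kcal/mol in free energy: a correction of +18.5 kcal/mol. +14.5 kcal/mol is the entropy term by itself: two freely moving molecules have become one, which trades translation and rotation for vibration; the rest of the correction, +4.0 kcal/mol, is zero-point energy and thermal enthalpy. Over 22,021 computed steps of every class in which two molecules become one (up to 28 non-hydrogen atoms), the median of the corrections is +18.1 kcal/mol and four in five fall between +16.1 kcal/mol and +19.7 kcal/mol; where no class is known, add 18.1 kcal/mol to the electronic reaction energy and keep a margin of 2.0 kcal/mol. That count is mostly of cycloadditions, though, and a whole class of any kind can lie outside its margin, often at about 15 kcal/mol. Set apart as this class, 277 counted steps show a median correction of +18.8 kcal/mol, with +17.5 kcal/mol to +20.1 kcal/mol for four in five; this step lies inside that range. On a further step of the class the estimate of the reaction energy in free energy is its electronic reaction energy plus 18.8 kcal/mol, give or take 1.3 kcal/mol (how far that range reaches from its median); such a margin covers the correction alone and says nothing of how accurate either reaction energy is. Here the rule by the count of molecules yields -43.7 kcal/mol and the calculation -43.3 kcal/mol: a gap of 0.4 kcal/mol, inside that rule's margin of 2.0 kcal/mol. The class's rule, worked likewise: -61.8 kcal/mol plus 18.8 kcal/mol gives -43.0 kcal/mol, 0.3 kcal/mol from the computed -43.3 kcal/mol, inside the class's margin of 1.3 kcal/mol; of the two the class's rule lands nearer.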